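Start with the groups on the drawing: `N[C:6]1([OH:9])OC[C:3]1=O>>N[C:6](OC[CH:3]=O)=[O:9]`. Sorted by what happens to the bonds, this step stands with steps that start from one molecule, from two public data sets, recomputed at one level, in which likewise a carbon-hydrogen bond forms, a carbon-carbon bond breaks, a hydrogen-oxygen bond breaks and a carbon-oxygen single bond becomes a double bond. Of a structure only the changing bonds, and which of them have an atom in common, decide on membership; 10 non-hydrogen atoms is the largest member's size.

In the starting molecule C6 carries four neighbours: an amino group, the hydroxyl oxygen O9 with its hydrogen H9, the ring oxygen, and C3. Right beside it, C3 is a ketone carbon: it bears a doubly bonded oxygen and is joined to C6 on one side and to a methylene group on the other. The ring of the starting molecule has four members: C6, C3, the methylene carbon and the ring oxygen. C3 bears no hydrogen as drawn, and H9 is the hydrogen on O9.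

The O9-H9 bond breaks and the C3-H9 bond forms, which places H9 on C3. In the same step the C6-C3 bond breaks and C6-O9 rises to a double bond. At the saddle point the reacting atoms C3, C6, O9 and H9 form a ring of four atoms.

The product is an open chain. C6 is now a carbamate carbon, bearing the amino group, the former ring oxygen and a double bond to O9, and C3 is an aldehyde carbon, bearing the former H9, its doubly bonded oxygen and the methylene group.

Both barriers count from the minimum at the reactant end of the path, at B3LYP-D3(BJ)/def2-SVP, with geometries and harmonic frequencies of that level, as an ideal gas at 298.15 K and 1 atm; in this class one molecule passes through the saddle point. To reach a free energy of activation the electronic barrier is corrected for zero-point energy, for thermal enthalpy and, through minus the temperature times its change, for entropy. This step's barrier: 37.7 kcal/mol in electronic energy, 35.6 kcal/mol in free energy; the correction is -2.1 kcal/mol. Counted over 191 of the class's steps, the correction has a median of -5.2 kcal/mol; the middle four fifths reach from -6.4 kcal/mol to -3.9 kcal/mol; the step told here lies over that range. A margin of 1.3 kcal/mol around the electronic barrier less 5.2 kcal/mol took in at least four in five of these steps: keep it for a further step. Here: 32.5 kcal/mol with the median correction, 35.6 kcal/mol by the calculation: 3.1 kcal/mol apart, outside the margin.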